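I start from the drawing: `[CH2:1]=[S+:6][O-:7].C[C:4]#[C:3]C(F)(F)F>>C[C:4]1=[C:3](C(F)(F)F)[CH2:1][S:6][O:7]1`. The forecaster thought that the barrier would pay for lost alkyne pi bonding and for the bending of both molecules. It reasoned that the electronic complementarity of the two molecules should offset part of that cost. I note that and go to the structures.

The step drawn here, read from left to right, is a 1,3-dipolar cycloaddition of a sulfine (a thiocarbonyl oxide) to an alkyne. Partner A is `[CH2:1]=[S+:6][O-:7]`, which bears C1, S6 and O7, and partner B is `C[C:4]#[C:3]C(F)(F)F`, which bears C3 and C4.

I read the atoms one at a time. C1 is a methylene end, double-bonded to S6. S6 carries the formal positive charge. O7 is bonded to S6 and carries the formal negative charge. In partner B, C3 and C4 are joined by a triple bond. C3 bears the trifluoromethyl group. C4 bears a methyl group. I commit to the bookkeeping now. Two bonds form: C1-C3 and O7-C4. C1-S6 drops to a single bond. C3-C4 is drawn double on the right side. The drawn product is a ring of five atoms: C1, S6, O7, C4 and C3.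

What would somebody with only this drawing say about the new bonds? The forecaster reasoned that C1 would be the nucleophilic end of partner A, which is probably mistaken, as in a sulfine that end is usually the oxygen. It argued that the trifluoromethyl group would make C3 the electron-poor alkyne carbon, which is probably also mistaken, as that group normally makes the far carbon, C4, the electron-poor one. It reasoned that the methyl group on C4 would push the same way, again probably wrongly, as a methyl group there tends to make C3 more electron-rich. From these premises the forecaster expected the attack of C1 on C3 to be the main interaction. It expected the carbon-carbon contact to be the tighter one at the saddle point. It expected the oxygen-carbon contact to be still long there. The forecaster judged that the trifluoromethyl group and the reactive dipole should keep the barrier down. The forecaster assumed a strongly exothermic step, and it concluded that the transition state should come early.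

Now I turn to the calculation. Is there a saddle point for this step? The calculation finds a single imaginary frequency of 399i cm-1. Along the path the bonds change in one stage.

I go to the two forming bonds. The optimised structure has C1-C3 measuring 2.17 Å at the transition state. The forecast of 2.25 Å for C1-C3 is 0.08 Å longer than the calculated value and counts as a hit. At the oxygen end I find O7-C4 measuring 2.27 Å. The forecast of 2.60 Å for O7-C4 is 0.33 Å longer than the calculated value. The closed ring gives me the scale, with C1-C3 measuring 1.51 Å at the product end of the path and O7-C4 measuring 1.35 Å.

I need my terms for the next question: the bond orders are of Wiberg's kind, in the IAO basis and the charges are IAO charges, at B3LYP-D3(BJ)/def2-SVP. How far have the bonds come? The forming bonds carry a C1-C3 bond order of 0.35 at the transition state and an O7-C4 bond order of 0.25. Inside the partners, the old bonds stand at a C1-S6 bond order of 1.40, a C3-C4 bond order of 2.40 and an S6-O7 bond order of 1.18. C1-C3 stands at 35% of its change in bond order, and O7-C4 stands at 23% of its change in bond order. The two forming bonds have made 29% of their change in bond order on average. The blind forecast that the transition state would be early holds: the transition state is early.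

Next the energies. The level is ωB97M-V/def2-TZVP//B3LYP-D3(BJ)/def2-SVP in the gas phase and the energies are given in electronic energy with zero-point energy, unless something else is named; a barrier is counted from the complex of the two partners. The whole step carries a -48.4 kcal/mol reaction energy in electronic energy with zero-point energy between the minima at the two ends of the path at ωB97M-V/def2-TZVP//B3LYP-D3(BJ)/def2-SVP in the gas phase.

Which orbital pair faces the narrower gap? The gap from the HOMO of partner A to the LUMO of partner B at B3LYP-D3(BJ)/def2-SVP, 7.3 eV, is larger than the gap from the HOMO of partner B to the LUMO of partner A at B3LYP-D3(BJ)/def2-SVP, 5.9 eV. I take the partners apart at the saddle point. The electronic distortion energy of partner B at B3LYP-D3(BJ)/def2-SVP in the gas phase, 10.0 kcal/mol, is smaller than that of partner A, 11.2 kcal/mol. The contact itself brings an electronic interaction energy of -13.4 kcal/mol between the two distorted partners at the transition state at B3LYP-D3(BJ)/def2-SVP in the gas phase.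

Now the climb, and I take it across the functionals. On the geometries optimised at B3LYP-D3(BJ)/def2-SVP, the saddle point's and those of the minima on both sides, the barrier in electronic energy with zero-point energy above the complex of the two partners in the gas phase comes to 16.7 kcal/mol at B3LYP-D3(BJ)/def2-SVP, 16.1 kcal/mol at B3LYP-D3(BJ)/6-31G(d), 18.2 kcal/mol at M06-2X/6-31G(d), 15.5 kcal/mol at PBE0-D3(BJ)/def2-SVP and 23.5 kcal/mol at ωB97M-V/def2-TZVP. The blind forecast of 13.5 kcal/mol for the barrier in electronic energy with zero-point energy above the complex of the two partners at ωB97M-V/def2-TZVP//B3LYP-D3(BJ)/def2-SVP in the gas phase lies 10.0 kcal/mol under the calculated value.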